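`CC(=O)O[C:4](=[CH2:6])[CH2:1][CH2:7][C:8](OC(C)=O)=[CH2:5]`

On the board we need a new bond C6-C5 and the loss of C1-C7 in the step `CC(=O)O[C:4](=[CH2:6])[CH2:1][CH2:7][C:8](OC(C)=O)=[CH2:5]>>CC(=O)O[C:4]([CH2:6][CH2:5][C:8](OC(C)=O)=[CH2:7])=[CH2:1]`. Let us read the drawing slowly. C6 is a methylene end, doubly bonded to C4, and C5 is a methylene end, doubly bonded to C8. C4 and C8 each carry an acetate group, and between them runs the chain of C1 and C7, two methylene carbons joined by the bond that has to go. In the product C4-C1 rises to a double bond and C7-C8 rises to a double bond, while C6-C4 drops to a single bond and C8-C5 drops to a single bond.

As drawn, from left to right, this step is a Cope rearrangement. The molecules on the two sides of this step are the same, though atoms have changed places: the step is degenerate.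

We optimise the saddle point and the minima on both sides at B3LYP-D3(BJ)/def2-SVP, and each other level that we bring in is a single point on those structures. At the saddle point the reacting atoms C1, C4, C6, C5, C8 and C7 form a ring of six atoms, in a boat shape. How high does this saddle point stand above the reactant? And what height does each of the other levels assign to it?

Before any energy goes on the board, we note the setting, unless another is named: electronic energy, B3LYP-D3(BJ)/def2-SVP, the gas phase, with a barrier measured from the reactant at its lowest located minimum. In the calculation the step costs a barrier of 41.2 kcal/mol above the reactant at its lowest located minimum, in electronic energy at B3LYP-D3(BJ)/def2-SVP in the gas phase. We now go through the other levels by name, one functional after another and, within each, one basis set after another. The opening entry of that round is a barrier of 43.4 kcal/mol above the reactant at its lowest located minimum, in electronic energy at B3LYP/6-31G(d)//B3LYP-D3(BJ)/def2-SVP in the gas phase. Beside it we write a barrier of 44.3 kcal/mol above the reactant at its lowest located minimum, in electronic energy at B3LYP/def2-SVP//B3LYP-D3(BJ)/def2-SVP in the gas phase. The third line carries a barrier of 42.6 kcal/mol above the reactant at its lowest located minimum, in electronic energy at PBE0-D3(BJ)/def2-TZVP//B3LYP-D3(BJ)/def2-SVP in the gas phase. Then comes a barrier of 48.1 kcal/mol above the reactant at its lowest located minimum, in electronic energy at ωB97X-D/6-311+G(d,p)//B3LYP-D3(BJ)/def2-SVP in the gas phase. The round closes with a barrier of 48.6 kcal/mol above the reactant at its lowest located minimum, in electronic energy at ωB97X-D/def2-SVP//B3LYP-D3(BJ)/def2-SVP in the gas phase.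

What do the two ends of the step come to against each other? We start from a 0.0 kcal/mol reaction energy between the reactant and the product, each at its lowest located minimum, in electronic energy at B3LYP-D3(BJ)/def2-SVP in the gas phase, and beside it we place a 0.0 kcal/mol reaction energy between the reactant and the product, each at its lowest located minimum, in electronic energy at B3LYP/6-31G(d)//B3LYP-D3(BJ)/def2-SVP in the gas phase. The next two entries are a 0.0 kcal/mol reaction energy between the reactant and the product, each at its lowest located minimum, in electronic energy at B3LYP/def2-SVP//B3LYP-D3(BJ)/def2-SVP in the gas phase and a 0.0 kcal/mol reaction energy between the reactant and the product, each at its lowest located minimum, in electronic energy at PBE0-D3(BJ)/def2-TZVP//B3LYP-D3(BJ)/def2-SVP in the gas phase. The last two are a 0.0 kcal/mol reaction energy between the reactant and the product, each at its lowest located minimum, in electronic energy at ωB97X-D/6-311+G(d,p)//B3LYP-D3(BJ)/def2-SVP in the gas phase and a 0.0 kcal/mol reaction energy between the reactant and the product, each at its lowest located minimum, in electronic energy at ωB97X-D/def2-SVP//B3LYP-D3(BJ)/def2-SVP in the gas phase.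

Now we set each barrier against the level at which the geometry was optimised, keeping the order of our round. How far does each entry stand from that starting line? On the opening line, going from B3LYP-D3(BJ)/def2-SVP to B3LYP/6-31G(d)//B3LYP-D3(BJ)/def2-SVP, in electronic energy in the gas phase, raises the barrier, counted from the reactant at its lowest located minimum, by 2.2 kcal/mol. On the second line, going from B3LYP-D3(BJ)/def2-SVP to B3LYP/def2-SVP//B3LYP-D3(BJ)/def2-SVP, in electronic energy in the gas phase, raises the barrier, counted from the reactant at its lowest located minimum, by 3.1 kcal/mol. On the third line, going from B3LYP-D3(BJ)/def2-SVP to PBE0-D3(BJ)/def2-TZVP//B3LYP-D3(BJ)/def2-SVP, in electronic energy in the gas phase, raises the barrier, counted from the reactant at its lowest located minimum, by 1.4 kcal/mol. On the fourth line, going from B3LYP-D3(BJ)/def2-SVP to ωB97X-D/6-311+G(d,p)//B3LYP-D3(BJ)/def2-SVP, in electronic energy in the gas phase, raises the barrier, counted from the reactant at its lowest located minimum, by 6.9 kcal/mol. On the closing line, going from B3LYP-D3(BJ)/def2-SVP to ωB97X-D/def2-SVP//B3LYP-D3(BJ)/def2-SVP, in electronic energy in the gas phase, raises the barrier, counted from the reactant at its lowest located minimum, by 7.4 kcal/mol.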